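I begin with what the forecaster had in front of it. It saw the structures, the bonds that change, the level and the medium. It saw no number from the calculation. So I look at the same drawing and commit to what it shows.

Here is the step as drawn: `C=C/[CH:9]=[CH:4]\[CH:7]=[CH:8]/[CH2:6]c1ccccc1Cl>>C=C[CH2:9]/[CH:4]=[CH:7]\[CH:8]=[CH:6]\c1ccccc1Cl`.

As drawn, from left to right, this step is a [1,5]-sigmatropic hydrogen shift.

I read the chain now. H6 sits on C6, and C6 also carries the ring with its ortho chlorine. From C6 the chain runs through C8, C7 and C4 to C9, which carries the vinyl group. That makes five carbons from one end of the shift to the other. H6-C6 breaks. H6-C9 forms. C6-C8 rises to a double bond, and so does C7-C4. C8-C7 drops to a single bond, and so does C4-C9. In the product the ring stands on a double bond at C6, and C9 is a saturated carbon between the vinyl group and the diene.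

Now I follow the forecaster. The forecaster reasoned that the carbon losing H6 would share its developing radical or anionic character into the ring. It expected that help to bring the barrier down. The forecaster argued that the product would sit a little below the reactant. It reasoned that a ring conjugated with a diene should be worth more than a third conjugated double bond in the chain. The forecaster pictured a nearly symmetric arrangement for the moving hydrogen. It judged that the slight release of energy and the benzylic help would push the transition state a little toward the reactant. It expected the breaking bond to be somewhat shorter than the forming one. It concluded that the transition state should still be central. It guessed a figure for the barrier and for each of the two partial bonds to hydrogen.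

That is the whole forecast. I turn to the calculation and take one question at a time.

I need the convention in place before any energy: energies are given in electronic energy at ωB97M-V/def2-TZVP//B3LYP-D3(BJ)/def2-SVP in the gas phase, unless something else is named, and a barrier is counted from the reactant at its lowest located minimum.

I take the two sides of the step next. The calculation has a reaction energy of 1.9 kcal/mol in electronic energy between the separate, relaxed molecules of the two sides at ωB97M-V/def2-TZVP//B3LYP-D3(BJ)/def2-SVP in the gas phase.

How high is the climb? In the calculation, the barrier in electronic energy above the reactant at its lowest located minimum in the gas phase, always with the saddle point and the minima on both sides as optimised at B3LYP-D3(BJ)/def2-SVP, comes to 36.3 kcal/mol at B3LYP-D3(BJ)/def2-SVP, 37.3 kcal/mol at B3LYP-D3(BJ)/6-31G(d), 38.0 kcal/mol at B3LYP-D3(BJ)/def2-TZVP, 39.4 kcal/mol at M06-2X/6-311+G(d,p) and 39.6 kcal/mol at ωB97M-V/def2-TZVP. The blind forecast of 29.0 kcal/mol for the barrier in electronic energy above the reactant at its lowest located minimum at ωB97M-V/def2-TZVP//B3LYP-D3(BJ)/def2-SVP in the gas phase came out 10.6 kcal/mol too low.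

I check the medium next. Going from the gas phase to the SMD (solvation model based on density) continuum model of acetonitrile at B3LYP-D3(BJ)/def2-SVP, in electronic energy, raises the barrier, counted from the reactant at its lowest located minimum, by 1.1 kcal/mol. Going from the gas phase to the SMD (solvation model based on density) continuum model of toluene at B3LYP-D3(BJ)/def2-SVP, in electronic energy, moves the barrier, counted from the reactant at its lowest located minimum, by 0.4 kcal/mol, which counts as about the same.

Now I go to the moving hydrogen, on the side of C6. The path opens with H6-C6 at 1.10 Å at the reactant end of the path. The saddle point has H6-C6 at 1.42 Å at the transition state. The forecast of 1.40 Å for H6-C6 came out 0.02 Å too short, which counts as a hit.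

I cross to the side of C9. The optimised saddle point has H6-C9 at 1.48 Å. The forecast of 1.46 Å for H6-C9 came out 0.02 Å too short, which counts as a hit. The path closes with H6-C9 at 1.11 Å at the product end of the path. I set the two partial bonds side by side. H6-C6 at the transition state, 1.42 Å, is shorter than H6-C9, 1.48 Å.

Next I want the bond orders, and I fix their meaning: by bond order is meant the Wiberg bond order in the IAO basis, by charge the IAO charge, at B3LYP-D3(BJ)/def2-SVP. The saddle point carries H6-C6 with a bond order of 0.46 at the transition state and H6-C9 with a bond order of 0.42. Along the chain it carries C6-C8 with a bond order of 1.33 and C7-C4 with a bond order of 1.48. The other two chain bonds stand with C8-C7 with a bond order of 1.44 and C4-C9 with a bond order of 1.32.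

How far have the bonds to hydrogen come? H6-C6 has covered 50% of the way to its product bond order, and H6-C9 has covered 45% of the way to its product bond order. The two forming and breaking bonds have made 48% of their change in bond order on average, with a synchronicity of 0.94 at the transition state. Along the path H6-C6 and H6-C9 change together, and the path runs in one stage.

The blind forecast that the transition state would be central holds: the transition state is central.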